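`C[C:9]#[N+:2][N-:6]/[C:5](C)=[N:3]/C1CCCC1`

Methyl groups sit on C9 and on C5, and a cyclopentyl group sits on N3, in the step drawn as `C[C:9]#[N+:2][N-:6]/[C:5](C)=[N:3]/C1CCCC1>>C[c:9]1[n:2][n:6][c:5](C)[n:3]1C1CCCC1`. As drawn, from left to right, this step is a ring closure of an N-imidoyl nitrile imine to a 4H-1,2,4-triazole. The reactant is an open chain with two formal charges: N2 is drawn positive and N6 negative. C9 is the terminal carbon of that charged unit, joined to its methyl group and, by a triple bond, to N2. N6 links N2 to C5, and C5 carries its methyl group and a double bond to N3. N3 is an imine nitrogen with two neighbours, C5 and the cyclopentyl group. The product is a neutral molecule with a ring of five atoms: C9, N2, N6, C5 and N3. Its one new bond is C9-N3, which closes the ring and gives N3 a third neighbour. No bond between the labelled atoms is gone on the product side. In the ring written with alternating bonds, C9-N2 stands as a double bond, N6-C5 rises to a double bond and C5-N3 drops to a single bond. Electronic energies in the gas phase are used throughout; by reaction energy is meant the difference between the reactant and the product, each at its lowest located minimum; the geometries come from B3LYP-D3(BJ)/def2-SVP and stay the same at both levels. From M06-2X/def2-TZVP to ωB97M-V/def2-TZVP this step's reaction energy goes from -58.8 kcal/mol to -62.2 kcal/mol; that is a shift of -3.4 kcal/mol. In this class, with 33 steps counted, the shift has a median of -3.8 kcal/mol, eight of ten from -4.3 kcal/mol to -3.4 kcal/mol; among those counted, this step lies at the upper end of that span. For a further step in this class, take 3.8 kcal/mol off the value at M06-2X/def2-TZVP, and the result estimates its reaction energy at ωB97M-V/def2-TZVP, give or take 0.5 kcal/mol, as far as that span reaches from the median; the margin tells how well the one level can stand in for the other in this class, not how accurate either is. For this step the rule yields -58.8 kcal/mol less 3.8 kcal/mol, that is -62.6 kcal/mol; at ωB97M-V/def2-TZVP the calculation gives -62.2 kcal/mol, 0.4 kcal/mol away, inside the margin.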